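What does the barrier of the step `COC(=O)[C:6](S(C)(=O)=O)=[N+:8]=[N-:1].FC(F)(F)[C:4]#[CH:2]>>COC(=O)[C@@:6]1(S(C)(=O)=O)[N:8]=[N:1][CH:2]=[C:4]1C(F)(F)F` amount to, and where does the step lead?

C6 carries an ester group and a methylsulfonyl group and is bonded to N8, which is bonded to N1 at the end of the diazo unit. C4 carries a trifluoromethyl group, and C2, the other alkyne carbon, carries a hydrogen. As drawn, from left to right, this step is a 1,3-dipolar cycloaddition of a diazo compound to an alkyne. Two bonds form, C6-C4 and N1-C2. The product holds a five-membered ring with two adjacent nitrogen atoms.

The forecaster reasoned that the two groups on C6 would stabilise the diazo compound and leave it electron-poor. The trifluoromethyl group was expected to drain electron density from the triple bond. Two electron-poor partners should pair badly, so neither was expected to act as a good donor. The forecaster argued that the forming C6-C4 bond would cost extra at a carbon bearing two substituents. Both effects were expected to raise the barrier. The forecaster reasoned that two new sigma bonds in place of pi bonds would make the step strongly downhill. The stabilised diazo compound and the cost at C6 were expected to trim that gain.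

To put a number on the barrier, the level is ωB97M-V/def2-TZVP//B3LYP-D3(BJ)/def2-SVP in the gas phase, the energies are given in electronic energy and a barrier is counted from the separated molecules, unless something else is named. The calculation gives a barrier of 20.8 kcal/mol at ωB97M-V/def2-TZVP//B3LYP-D3(BJ)/def2-SVP in the gas phase, in electronic energy, above the separated molecules. The blind forecast of 21.0 kcal/mol for the barrier in electronic energy above the separated molecules at ωB97M-V/def2-TZVP//B3LYP-D3(BJ)/def2-SVP in the gas phase turned out 0.2 kcal/mol too high, which counts as a hit.

Other levels of theory come next. Side by side, the barrier in electronic energy above the separated molecules in the gas phase, always with the saddle point and the minima on both sides as optimised at B3LYP-D3(BJ)/def2-SVP, comes to 13.3 kcal/mol at B3LYP-D3(BJ)/def2-SVP, 13.8 kcal/mol at PBE0-D3(BJ)/def2-SVP, 19.3 kcal/mol at PBE0-D3(BJ)/def2-TZVP, 18.1 kcal/mol at ωB97X-D/def2-SVP and 20.8 kcal/mol at ωB97M-V/def2-TZVP. Three shifts can be read against the level that produced the geometries. In the first comparison, from B3LYP-D3(BJ)/def2-SVP to PBE0-D3(BJ)/def2-SVP//B3LYP-D3(BJ)/def2-SVP the barrier, counted from the separated molecules, moves by 0.5 kcal/mol: the two values count as about the same; both barriers are in electronic energy in the gas phase. In the second, from B3LYP-D3(BJ)/def2-SVP to PBE0-D3(BJ)/def2-TZVP//B3LYP-D3(BJ)/def2-SVP the barrier, counted from the separated molecules, rises by 6.0 kcal/mol; both barriers are in electronic energy in the gas phase. In the third, from B3LYP-D3(BJ)/def2-SVP to ωB97X-D/def2-SVP//B3LYP-D3(BJ)/def2-SVP the barrier, counted from the separated molecules, rises by 4.8 kcal/mol; both barriers are in electronic energy in the gas phase.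

The last question is where the step leads. The step has a reaction energy of -37.9 kcal/mol at ωB97M-V/def2-TZVP//B3LYP-D3(BJ)/def2-SVP in the gas phase, in electronic energy, between the minima at the two ends of the path. The path shows a reaction energy of -38.8 kcal/mol at B3LYP-D3(BJ)/def2-SVP in the gas phase, in electronic energy, between the minima at the two ends of the path. The step also has a reaction energy of -47.9 kcal/mol at ωB97M-V/def2-TZVP//B3LYP-D3(BJ)/def2-SVP in the gas phase, in electronic energy, between the separate, relaxed molecules of the two sides. The blind forecast of -30.0 kcal/mol for the reaction energy in electronic energy between the separate, relaxed molecules of the two sides at ωB97M-V/def2-TZVP//B3LYP-D3(BJ)/def2-SVP in the gas phase turned out 17.9 kcal/mol too high.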